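`F[B-:3](F)([CH2:8][CH:1]=[CH2:5])[N+:2](C1CCC1)=[CH2:6]>>F[B:3](F)[N:2](C1CCC1)[CH2:6][CH2:5][CH:1]=[CH2:8]`

`COC(=O)C[N+:2]([B-:3](F)(F)[CH2:8][CH:1]=[CH2:5])=[CH2:6]>>COC(=O)C[N:2]([B:3](F)F)[CH2:6][CH2:5][CH:1]=[CH2:8]`

One class holds both reactions shown: taken from left to right as drawn, either one is a transfer of the allyl group from boron to the imine carbon within the adduct of an allylborane with an imine, over a ring of six, giving an aminoborane.

The two members differ at one position, the group on N2: a cyclobutyl group in the cyclobutyl member, a (methoxycarbonyl)methyl group in the (methoxycarbonyl)methyl member. On the left-hand side of each reaction stands one molecule with formal charges, negative on B3 and positive on N2. B3 bears two fluorines, N2 and an allyl chain attached through C8, with a double bond from C1 to the terminal C5. N2 is double-bonded to the methylene carbon C6. On the right-hand side stands one neutral molecule: B3 carries two fluorines and N2, and N2 also bears the four-carbon chain of C6, C5, C1 and C8. In both members C5-C6 is a new bond, and C8-B3 is lost. C1-C8 rises to a double bond, and C5-C1 and N2-C6 each drop to a single bond. The changed group is attached to N2 on both sides, and N2 is itself an atom whose bond to C6 changes. In the cyclobutyl member a ring carbon is the atom on N2. In the (methoxycarbonyl)methyl member a methylene is the atom on N2, and the ester group stands on that methylene, one atom removed from N2.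

Neither the kind of energy nor the medium changes: each number is an electronic reaction energy in the gas phase; one definition serves both members: right-hand side less left-hand side, taken between the reactant and the product, each at its lowest located minimum; lower means more negative or less positive, and a lower member is named only where the two differ by more than 1.0 kcal/mol; the same structures, those optimised at B3LYP-D3(BJ)/def2-SVP, are used at both levels. At M06-2X/def2-TZVP, -22.5 kcal/mol is computed as the reaction energy of the cyclobutyl member, -28.1 kcal/mol as that of the (methoxycarbonyl)methyl member; the (methoxycarbonyl)methyl member's reaction energy is the lower of the two, by 5.6 kcal/mol. At ωB97M-V/def2-TZVP the cyclobutyl member shows a reaction energy of -22.3 kcal/mol, the (methoxycarbonyl)methyl member one of -27.6 kcal/mol: the (methoxycarbonyl)methyl member is lower in reaction energy by 5.3 kcal/mol. The (methoxycarbonyl)methyl member's reaction energy less the cyclobutyl member's equals the energy of an exchange on paper, in which the (methoxycarbonyl)methyl member's reaction runs forwards and the cyclobutyl member's backwards. Between M06-2X/def2-TZVP and ωB97M-V/def2-TZVP the shifts in reaction energy are +0.2 kcal/mol for the cyclobutyl member, +0.5 kcal/mol for the (methoxycarbonyl)methyl member; the difference reads -5.6 kcal/mol at M06-2X/def2-TZVP and -5.3 kcal/mol at ωB97M-V/def2-TZVP and so changes by 0.3 kcal/mol. Within the class (182 counted pairs from 134 reactions), 0.2 kcal/mol is the median size of a difference's change, 0.3 kcal/mol that of a reaction energy's shift; in eight pairs out of ten the change is 0.3 kcal/mol or less; of 128 pairs with a lower member at M06-2X/def2-TZVP, that member is still the lower at ωB97M-V/def2-TZVP in 113, the other one in none, and the call is too close in 15; this pair is one of the pairs counted for the class. If a further pair from the class is to be judged, the difference at ωB97M-V/def2-TZVP can be put equal to the one at M06-2X/def2-TZVP, a rule that is off by 0.3 kcal/mol or less eight times out of ten; of the 128 ranked pairs the ranking survives in 113; one reaction energy alone shifts by 0.3 kcal/mol in the median, more than the 0.2 kcal/mol of a difference but short of double; what is measured is the change of level, not the error of either level. Carried over unchanged, this pair's difference would be off by 0.3 kcal/mol, within the 0.3 kcal/mol allowed; the (methoxycarbonyl)methyl member stays the lower member, at M06-2X/def2-TZVP and at ωB97M-V/def2-TZVP.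

How often such an estimate holds was counted on some computed cases of the class; for further cases it may hold less often.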